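In `C1C[N+:3]([O-:9])=[CH:1]C1.C[C:5](C)=[N:6]C(F)(F)F>>C[C:5]1(C)[C@@H:1]2CCC[N:3]2[O:9][N:6]1C(F)(F)F`, C1-C5 and O9-N6 have to be made, while C1-N3 and C5-N6 each drop to a single bond.

As drawn, from left to right, this step is a 1,3-dipolar cycloaddition of a nitrone to an imine. This way round is one of two ways in which these two partners could add; calculation alone does not settle which way such partners take in an experiment.

What is the first molecule? It is a cyclic nitrone, a five-membered ring in which N3 carries a formal positive charge and is bonded to O9, which carries a formal negative charge. N3 is double-bonded to C1, which bears one hydrogen, and three methylene groups link C1 back round to N3.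

What is its partner? It is an open-chain imine. C5 carries two methyl groups and is double-bonded to N6, and N6 carries a trifluoromethyl group.

What is new in the product? A second five-membered ring has appeared, made up of C1, C5, N6, O9 and N3, and it shares C1-N3 with the first ring. C1 now bears C5 beside its hydrogen and is a stereocentre as drawn. N3 and O9 carry no formal charge, and N6 is bonded to O9.

Electronic energies in the gas phase, barriers from the separated molecules; both levels on geometries from B3LYP-D3(BJ)/def2-SVP. From B3LYP-D3(BJ)/def2-SVP to B3LYP-D3(BJ)/def2-TZVP this step's barrier goes from 17.7 kcal/mol to 25.9 kcal/mol: by +8.2 kcal/mol. The median move among 65 steps of its class computed alike is +5.2 kcal/mol; eight of ten moves range from +4.1 kcal/mol to +6.7 kcal/mol: this step lies over the upper end of that span. For a next step computed alike, put the B3LYP-D3(BJ)/def2-TZVP barrier at the B3LYP-D3(BJ)/def2-SVP barrier plus the class's median, allowance 1.5 kcal/mol: the sum lay that near in eight of ten or more of the steps counted. Before anything is added, this step's two barriers stand 8.2 kcal/mol apart; the sum with the median is 22.9 kcal/mol, 3.0 kcal/mol the distance left: outside the allowance. This step does not belong to the 65 steps counted.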